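Notes to self on the ring closure `C/[CH:1]=[C:9](N)\[C:5](O)=[CH:4]/N>>C[CH:1]1[CH:4](N)[C:5](O)=[C:9]1N`. The forecaster could see the two drawn structures, the list of bonds that change, and the method and medium that would be used. It could not see any energy, any length or any bond order from the calculation.

What the drawings say. The reactant `C/[CH:1]=[C:9](N)\[C:5](O)=[CH:4]/N` is an open chain of four carbons, C1, C9, C5 and C4. C1 bears a methyl group, C9 and C4 each bear an amino group, C5 bears a hydroxyl group. In the product `C[CH:1]1[C:9](N)=[C:5](O)[CH:4]1N` the chain ends are joined, so a ring of four atoms results. C4-C1 forms. C5-C4 drops to a single bond, and C9-C1 drops to a single bond. C5-C9 rises to a double bond.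

Now the forecast. The forecaster pictured an electrocyclic closure through a single cyclic transition state. It reasoned that the amino and hydroxyl groups act as donors, and that they would stabilize the delocalized ring at the saddle point. The forecaster also thought that the methyl and amino groups at the chain ends would sit uncomfortably in the folded chain, so that turning the ends out of plane should ease the ascent. The barrier was therefore expected to lie below that of an unsubstituted chain. The forecaster assumed that the product would lie above the reactant, and it reasoned that the transition state should then not come early. For the new bond it expected a length about midway between the nonbonded separation of the folded chain and the final single bond. The forecaster judged that the bond would be about midway formed at that point, so it guessed a central transition state.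

Now the calculation, geometry before energy. On the course of events, along the path the bonds change in one stage. The saddle point has C4-C1 measuring 2.32 Å at the transition state, and the closed ring has C4-C1 measuring 1.59 Å at the product end of the path. A word on definitions: by bond order is meant the Wiberg bond order in the IAO basis, by charge the IAO charge, at B3LYP-D3(BJ)/def2-SVP. The calculation gives C4-C1 with a bond order of 0.47 at the transition state, and C4-C1 stands at 48% of its change in bond order. Around the ring it gives C5-C4 with a bond order of 1.24, C5-C9 with a bond order of 1.43 and C9-C1 with a bond order of 1.25.

For the energies, energies are given in electronic energy at ωB97M-V/def2-TZVP//B3LYP-D3(BJ)/def2-SVP in the gas phase, unless something else is named, and a barrier is counted from the minimum at the reactant end of the path. The calculation gives a barrier of 48.6 kcal/mol in electronic energy above the minimum at the reactant end of the path at ωB97M-V/def2-TZVP//B3LYP-D3(BJ)/def2-SVP in the gas phase. As a check across methods, the same saddle point gives a barrier in electronic energy above the minimum at the reactant end of the path in the gas phase of 46.1 kcal/mol at B3LYP-D3(BJ)/def2-SVP, 50.5 kcal/mol at M06-2X/def2-TZVP and 48.6 kcal/mol at ωB97M-V/def2-TZVP. Between the two ends it gives a reaction energy of 3.6 kcal/mol in electronic energy between the minima at the two ends of the path at ωB97M-V/def2-TZVP//B3LYP-D3(BJ)/def2-SVP in the gas phase.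

Verdicts, item by item. On the climb: the blind forecast of 38.0 kcal/mol for the barrier in electronic energy above the minimum at the reactant end of the path at ωB97M-V/def2-TZVP//B3LYP-D3(BJ)/def2-SVP in the gas phase came out 10.6 kcal/mol too low. On the new bond: the blind forecast of 2.15 Å for C4-C1 at the transition state came out 0.17 Å too short. On where the saddle point sits along the path: the blind forecast that the transition state would be central holds: this is a central transition state.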